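I read the groups on the reacting atoms off the drawing: `[H]/N=[CH:5]/[C:6](C)(C)[C:1](=O)[O:3]C>>C[C:6](C)=[C:1]=O.[H]/N=[CH:5]/[O:3]C`. C6 is quaternary. It carries two methyl groups, and its other two bonds go to C5 and C1. C5 is the imine carbon. It holds one hydrogen and a double bond to nitrogen, and that nitrogen holds a hydrogen of its own. C1 is the carbonyl carbon of the ester group. O3 is the ester oxygen, and it carries a methyl group. The methoxy group sits on C1, and C5 sits one atom away on the far side of C6.

Now the products. I see the ketene `CC(C)=C=O` and a second fragment, `[H]/N=C/OC`, with the methoxy group on the imine carbon.

I count the changes. C5-O3 forms. C6-C5 breaks. C1-O3 breaks. C6-C1 rises to a double bond. That makes one new bond and two lost, and the methoxy group moves from C1 to C5. The carbonyl oxygen stays on C1. The imine unit stays whole. In the transition state the reacting atoms form a ring of four atoms: C5, O3, C1 and C6.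

Before I touch a number, I take up a blind forecast made from these structures. The forecaster reasoned that a four-centre array would overlap poorly. It expected the two methyls on C6 to ease the C6-C5 cleavage only a little. It guessed a value for the barrier from those two thoughts. The forecaster thought that the products would lie above the reactant. It concluded that the transition state would be late. The forecaster reasoned that the imine carbon C5 would be electrophilic. It expected the ester oxygen to begin bonding to C5 while C1-O3 was only loosening. It expected C5-O3 to change before C6-C5. It pictured a path in two stages that would put the bond-forming stage ahead of the carbon-carbon cleavage.

Now I walk the path from the reactant end. I fix my conventions for what comes. The level is B3LYP-D3(BJ)/def2-SVP in the gas phase and the energies are given in electronic energy, unless something else is named; a barrier is counted from the minimum at the reactant end of the path. By bond order is meant the Wiberg bond order in the IAO basis.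

Where does the transition state lie? The transition state comes at 45% of the stretch of the path in which the bonds change. The blind forecast that the transition state would be late does not hold: judged by how far the bond changes have come, the transition state is central.

How high is that saddle point? The calculation gives a barrier in electronic energy above the minimum at the reactant end of the path at B3LYP-D3(BJ)/def2-SVP in the gas phase that comes to 79.4 kcal/mol. Beside it stands a barrier in electronic energy above the minimum at the reactant end of the path at ωB97M-V/def2-TZVP//B3LYP-D3(BJ)/def2-SVP in the gas phase that comes to 83.5 kcal/mol. The blind forecast of 58.0 kcal/mol for the barrier in electronic energy above the minimum at the reactant end of the path at B3LYP-D3(BJ)/def2-SVP in the gas phase was 21.4 kcal/mol too low.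

Then the bonds. I take the three of them one at a time. C6-C5 reaches half of its change at 39% of the stretch of the path in which the bonds change. Then the new bond: C5-O3 reaches half of its change at 42% of that stretch. Then the ester bond: C1-O3 reaches half of its change at 50% of that stretch. As for the sequence, the blind forecast that C5-O3 would change before C6-C5 along the path stays open: the calculation does not settle it. On the shape of the path, the forecast that the path would run in two stages does not hold: the path has a single stage.

I stop at one point on the path and look at the ring there. 51% into the stretch of the path in which the bonds change, the electronic energy at B3LYP-D3(BJ)/def2-SVP in the gas phase stands at 78.1 kcal/mol above the minimum at the reactant end of the path; C5-O3 is 1.55 Å long (bond order 0.71), C6-C5 is 2.14 Å long (0.30), C1-O3 is 1.65 Å long (0.54).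

I keep going and watch the same three bonds and the energy. 98% into that stretch the energy stands at 48.9 kcal/mol; C5-O3 is 1.37 Å long (bond order 0.99), C6-C5 is 2.71 Å long (0.03), C1-O3 is 2.32 Å long (0.05). At 98% of that stretch the path is not yet at its end: the energy there lies 14.1 kcal/mol above the minimum at the product end of the path. The whole step carries a reaction energy of 34.8 kcal/mol in electronic energy between the minima at the two ends of the path at B3LYP-D3(BJ)/def2-SVP in the gas phase.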